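In the step `C1COC(/[CH:4]=[CH:1]/[CH2:6][B:8]2OCCO2)O1>>C1COC([C@@H:4]([CH:1]=[CH2:6])[B:8]2OCCO2)O1`, where on its path does the saddle point lie, and where does that place it among the steps of its class?

B8-C4 has to form and B8-C6 has to break, so the boron atom B8 exchanges its carbon partner C6 for C4. In the same step C6-C1 rises to a double bond and C1-C4 drops to a single bond. As drawn, from left to right, this step is a 1,3-borotropic shift of an allylboron compound.

The reactant is `C(=C\C1OCCO1)/CB1OCCO1` and the product is `C=C[C@@H](B1OCCO1)C1OCCO1`. They are isomers: one molecule goes in, one comes out, and nothing enters or leaves. The reactant contains two rings, and each of them is five-membered. One holds boron, two oxygens and two carbons, which makes it a cyclic boronic ester. The other holds three carbons and two oxygens, and it is a dioxolane ring. No bond in either ring is on the list of those that change.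

Three carbons form the chain between the two rings. C6 is a methylene carbon with two hydrogens, bonded to B8 and to C1. C1 stands in the middle of the chain and carries one hydrogen, with no other group on it. C4 also carries one hydrogen, and it bears the dioxolanyl group, attached through the ring carbon that lies between the two oxygens. The double bond of the reactant joins C4 and C1, and across it the dioxolanyl group and C6 stand trans as drawn. B8 carries the two oxygens of its own ring in both structures, and its third partner is the carbon that changes.

In the product, B8 is bonded to C4. That carbon then bears four different substituents: a hydrogen, the boron of the cyclic ester, the dioxolanyl group and C1. It is drawn as a stereocentre with one defined configuration. C1 and C6 make up a vinyl group, with C6 as its terminal methylene, and this vinyl group hangs on C4. The carbon that receives the boron is therefore the one that bears the dioxolanyl group, and the carbon that gives it up carries no substituent beyond its hydrogens.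

How far a bond has come means the share that it has made of its change in Wiberg bond order between the path's two ends; energies are electronic, at B3LYP-D3(BJ)/def2-SVP, in the gas phase, counted from the minimum at the reactant end of the path. 38.4 kcal/mol is the barrier, -1.1 kcal/mol the reaction energy. The saddle point in numbers: B8-C4 1.80 Å (bond order 0.53) and B8-C6 1.90 Å (bond order 0.47). At the saddle point the two forming and breaking bonds have come 55% of their way on the mean; its class, 135 steps computed alike, has a median of 54%, with eight of ten from 49% to 59%: this step lies inside that span. Up to a reaction energy of +4.5 kcal/mol, their median, these steps make up the less uphill half, with saddle points at a median of 52%; the other half at 54%: 2 points apart, the less uphill half the less far along, but step by step the tie is weak (a correlation of +0.49 between reaction energy and progress; under +0.50): in this class the two halves do not part clearly; this step is of the less uphill half. Beside two other classes computed alike, from the most downhill on, each with its median reaction energy and the median of how far the bonds have come at its saddle points: a 1,3-dipolar cycloaddition of an azimine to an alkyne, 359 steps: -50.3 kcal/mol, 30%; a 1,3-dipolar cycloaddition of a sulfine (a thiocarbonyl oxide) to an alkene, 450 steps: -32.0 kcal/mol, 37%; this step's class, 135 steps: +4.5 kcal/mol, 54%. Within 5 points of the median of this step's class: there lie eight of ten or more of its steps, and so much a next step of the class has to allow for. At the more reliable ωB97M-V/def2-TZVP the median reaction energy for the 1,3-dipolar cycloaddition of a sulfine to an alkene would be about -28 kcal/mol in place of -32.0 kcal/mol.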